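The bonds to be made and broken are read from this drawing: `C[C:6]#[CH:9].C[Si](C)(C)C[S:3][OH:8]>>C[Si](C)(C)C[S@@:3](/[CH:9]=[CH:6]/C)=[O:8]`. The first molecule is propyne, whose triple bond C6-C9 has a methyl group on C6 and a single hydrogen on the chain end, C9. The second is a sulfenic acid. Its sulfur, S3, is singly bonded to O8, which carries H8, and the other group on S3 is a methylene carbon bearing a trimethylsilyl group. The drawing joins the two molecules in a single step, in which the hydrogen passes from oxygen to the alkyne while the sulfur attaches to the alkyne's other carbon. In that step O8-H8 breaks, C6-H8 forms, C9-S3 forms, and C6-C9 drops to a double bond. The product is a vinyl sulfoxide, and what is new in it lies at the reacting atoms: C6 bears the former H8 beside its methyl group, C9 bears S3 beside its own hydrogen, and S3, drawn as a stereogenic centre, bears O8 through a double bond.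

43 reactions that we have computed ourselves make up a card (a summary in numbers, counted over reactions of one class) of this reaction's class: each is, as drawn, a syn addition of a sulfenic acid to an alkyne over five centres, giving the vinyl sulfoxide; they all pair a terminal alkyne with methanesulfenic acid or another sulfenic acid; of each the card counts the path that forms the new stereogenic double bond in the (E) form. The card's reactions differ from one another in the group on the triple bond and the group on the sulfur of a sulfenic acid; in all else that is drawn they are alike. At ωB97M-V/def2-TZVP//B3LYP-D3(BJ)/def2-SVP in the gas phase, all energies are electronic; a barrier counts from the separated molecules. The card's barriers have a median of 14.5 kcal/mol; eight of ten lie between 9.9 kcal/mol and 17.8 kcal/mol. As an estimate for a member left out, the median of the others has a mean absolute error of 2.6 kcal/mol; for 42% of the members it lies within two kcal/mol. This reaction's own estimate, made without it, is 14.5 kcal/mol. Calculated, this reaction's barrier is 15.8 kcal/mol. Of the card's barriers eight in ten fill a range, and this one lies inside it. The estimate came out 1.3 kcal/mol too low, a miss smaller than the card's mean error of 2.6 kcal/mol. At the saddle point, for C6-H8 eight of ten of the card's reactions have 1.41 Å to 1.57 Å, the card estimates 1.49 Å, and the calculation gives 1.46 Å; for C9-S3 eight of ten of the card's reactions have 2.28 Å to 2.38 Å, the card estimates 2.33 Å, and the calculation gives 2.34 Å; for O8-H8 eight of ten of the card's reactions have 1.09 Å to 1.19 Å, the card estimates 1.14 Å, and the calculation gives 1.15 Å.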